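What does this step do to its atoms, and how large is its barrier?

The ring of atoms in which the bonds change is read from the drawn step `[H]/[N:2]=[C:7](/C(N)=O)[CH:6](N)[OH:8]>>NC(=O)[C:7]1([OH:8])[NH:2][CH:6]1N`: at the saddle point it has four atoms, C6, N2, C7 and O8. The class of this step gathers steps that start from one molecule, drawn from a public data set and recomputed at one level, in each of which, as here, a carbon-nitrogen bond forms, a carbon-oxygen bond forms, a carbon-oxygen bond breaks and a carbon-nitrogen double bond becomes a single bond. For the class it counts which bonds change and which of them share an atom, nothing else in the molecule; no member has more than 9 non-hydrogen atoms.

The reactant is an open chain in which two neighbouring carbons, C6 and C7, are joined by a single bond. C7 carries the double bond to N2, a nitrogen bearing one hydrogen, and C7 also bears a primary amide group, attached through its carbonyl carbon. C6 is a saturated carbon bearing one hydrogen, an amino group and the hydroxyl group whose oxygen is O8. Four bonds are involved in the step. C6-N2 forms. C7-O8 forms. C6-O8 breaks. C7-N2 drops to a single bond. The product has a new three-membered ring of C6, C7 and N2, with one nitrogen and two carbons; in it C7 bears the hydroxyl and amide groups, C6 the amino group and one hydrogen, and N2 one hydrogen.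

In this class one molecule passes through the saddle point; level, geometries and harmonic frequencies: B3LYP-D3(BJ)/def2-SVP, gas phase; both barriers count from the minimum at the reactant end of the path. The energy that vibrations keep at absolute zero, the zero-point energy, differs between starting point and saddle point: that difference is added to the electronic barrier. This step's barrier goes from 50.5 kcal/mol in electronic energy to 47.6 kcal/mol with zero-point energy: by -2.9 kcal/mol. 64 steps counted for the class: a median correction of -2.2 kcal/mol, four in five between -3.2 kcal/mol and -1.3 kcal/mol; this step's correction lies inside that range. With only the electronic barrier of a further step in hand: take off 2.2 kcal/mol, keep 1.0 kcal/mol as margin; at least four of five counted steps lay inside. Here: 50.5 kcal/mol less 2.2 kcal/mol leaves 48.3 kcal/mol, against 47.6 kcal/mol computed: 0.7 kcal/mol apart, inside the margin.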